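On seeing the two structures, the forecaster thought of a ring closure in a single event, with a nitrile oxide adding across a plain alkene. The drawn reaction is `Fc1cccc([C:3]#[N+:7][O-:5])c1.C[C:9](C)=[CH2:8]>>C[C:9]1(C)[O:5][N:7]=[C:3](c2cccc(F)c2)[CH2:8]1`. Two new bonds appear in it, C3-C8 forms and O5-C9 forms, and the product carries a ring of five atoms that holds an oxygen next to a nitrogen. Nothing in the drawing has to break.

From that last point the forecaster reasoned that the step should release a good deal of energy. It reasoned further that the saddle point would then come early on the path, and that both new contacts should still be long there. The forecaster argued that the open methylene end of the alkene should meet the carbon end of the dipole readily. It thought that the oxygen would close more reluctantly onto the carbon that bears the two methyl groups, so the forecaster expected the carbon-oxygen contact to be the longer of the two. For the height of the climb, the forecaster reasoned that the fluorine on the aryl ring should help only slightly. It reasoned that the two methyl groups would raise the alkene's filled frontier orbital, and it expected them to add some cost at the oxygen end as well. The forecaster concluded that the barrier should be of the ordinary kind for additions of this sort, counted from the complex of the two molecules.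

Now to what the computer says. For naming, partner A is `[O-:5][N+:7]#[C:3]c1cccc(F)c1`, which bears C3, O5 and N7, and partner B is `[CH2:8]=[C:9](C)C`, which bears C8 and C9. The reacting atoms form a ring of five atoms at the saddle point, and the optimised structure there has a single imaginary frequency of 386i cm-1. The geometry comes next, bond by bond. The carbon-carbon contact is found as C3-C8 measuring 2.24 Å at the transition state. On this distance, the forecast of 2.20 Å for C3-C8 was 0.04 Å too short, which counts as a hit. In the finished ring the same pair of atoms ends up as C3-C8 measuring 1.51 Å at the product end of the path. The oxygen end shows O5-C9 measuring 2.44 Å at the transition state. The forecast of 2.42 Å for O5-C9 was 0.02 Å too short, which counts as a hit. Once the ring is closed, the calculation has O5-C9 measuring 1.47 Å at the product end of the path.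

Distances alone do not tell a bench chemist how much bonding is there, and bond orders help with that. A word on definitions: by bond order is meant the Wiberg bond order in the IAO basis, by charge the IAO charge, at B3LYP-D3(BJ)/def2-SVP. With that settled, C3-C8 has made 28% of its change in bond order at the transition state, and O5-C9 has made 19% of its change in bond order. Across the pair, the two forming bonds have made 24% of their change in bond order on average. As to where the saddle point sits on the path, the blind forecast that the transition state would be early holds: this is an early transition state.

What does it cost to bring each molecule into the shape it has at that point? Energies need a convention, which is this: the level is ωB97M-V/def2-TZVP//B3LYP-D3(BJ)/def2-SVP in the gas phase and the energies are given in electronic energy, unless something else is named; a barrier is counted from the complex of the two partners. Bending the dipole costs an electronic distortion energy of partner A of 17.5 kcal/mol at B3LYP-D3(BJ)/def2-SVP in the gas phase. The alkene needs an electronic distortion energy of partner B of 4.2 kcal/mol at B3LYP-D3(BJ)/def2-SVP in the gas phase. Against these stands an electronic interaction energy of -13.7 kcal/mol between the two distorted partners at the transition state at B3LYP-D3(BJ)/def2-SVP in the gas phase. Measured from the free molecules, the computed structure lies at a barrier in electronic energy above the separated molecules at B3LYP-D3(BJ)/def2-SVP in the gas phase that comes to 7.9 kcal/mol. The ring closure itself comes with a -48.6 kcal/mol reaction energy in electronic energy between the minima at the two ends of the path at ωB97M-V/def2-TZVP//B3LYP-D3(BJ)/def2-SVP in the gas phase. The climb that matters for the comparison is a barrier in electronic energy above the complex of the two partners at ωB97M-V/def2-TZVP//B3LYP-D3(BJ)/def2-SVP in the gas phase that comes to 17.4 kcal/mol. Concerning that height, the blind forecast of 13.0 kcal/mol for the barrier in electronic energy above the complex of the two partners at ωB97M-V/def2-TZVP//B3LYP-D3(BJ)/def2-SVP in the gas phase was 4.4 kcal/mol too low.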